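Question: for the step `CC[C:2]1=[CH:6][CH:9]=[CH:1][S:4][C:3]1(C)C>>CC[C:2](/[CH:6]=[CH:9]\[CH:1]=[S:4])=[C:3](C)C`, what are the two molecules, and which bonds between the labelled atoms differ from one side to the other?

Two methyl groups sit on C3 and an ethyl group sits on its ring neighbour C2, while C1 carries one hydrogen and S4 carries no group at all.

The step drawn here, read from left to right, is a six-electron ring opening of a 2H-thiopyran, in which the bond from sulfur to the saturated ring carbon breaks, to an open-chain thiocarbonyl compound with a cis middle double bond.

Each side is one neutral molecule, made of the same atoms. The reactant is a six-membered ring of five carbon atoms and one sulfur atom. The product has no ring: it is an open chain running from C3 through C2, C6, C9 and C1 to S4. The bond that is gone on the product side is S4-C3, the single bond that closed the ring. No pair of atoms unbonded in the reactant is bonded in the product; what is new there are double bonds between atoms already joined. S4-C1 rises to a double bond, and this pair is the thiocarbonyl group at the end of the chain. C3-C2 rises to a double bond, and C6-C9 rises to a double bond. C2-C6 drops to a single bond, and C9-C1 drops to a single bond.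

A reaction energy here is the product side's energy less the reactant side's, taken between the reactant and the product, each at its lowest located minimum; throughout this class one molecule becomes another; energies, geometries and harmonic frequencies alike come from B3LYP-D3(BJ)/def2-SVP, gas phase. This step's reaction energy: 16.9 kcal/mol in electronic energy, 15.7 kcal/mol with zero-point energy; the correction is -1.2 kcal/mol. With the count of molecules unchanged no vibration is won from free motion or lost to it; each vibration holds zero-point energy even at absolute zero, and the correction comes from how stiff the vibrations are on either side. Across all classes, over 14,077 computed steps in which one molecule becomes another (none larger than 26 non-hydrogen atoms), the middle one of the corrections is 0.0 kcal/mol; four in five stay between -0.9 kcal/mol and +1.8 kcal/mol; without a class to go by, the estimate is the electronic reaction energy itself, give or take 1.8 kcal/mol. Set apart as this class, 290 counted steps show a median correction of -1.0 kcal/mol, with -1.2 kcal/mol to -0.8 kcal/mol for four in five; this step lies at the lower end of that range. The finer rule puts the reaction energy with zero-point energy of a further step of the class at its electronic reaction energy less 1.0 kcal/mol, margin 0.2 kcal/mol (how far that range reaches from its median); a margin here is on the correction alone, not on the reaction energy's own accuracy. Worked on this step, the rule by the count of molecules keeps 16.9 kcal/mol; computed: 15.7 kcal/mol; 1.2 kcal/mol apart, inside the count's margin of 1.8 kcal/mol. By the class's median, 16.9 kcal/mol less 1.0 kcal/mol, the estimate for this step is 15.9 kcal/mol: a gap of 0.2 kcal/mol to the computed 15.7 kcal/mol, inside the class's margin of 0.2 kcal/mol; of the two the class's rule lands nearer.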